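Which bonds change in this allene, and what does its barrier tell me about a further step of the same sort?

Start with the groups on the reacting atoms, as drawn: `C=[C:1]=[C:4](C(N)=O)[NH:9][C:3](=O)O>>[H]/[N:9]=[C:4](\C(N)=O)[C:1](=C)[C:3](=O)O`. This step is classed by the bonds that change in it: a carbon-carbon bond forms, a carbon-nitrogen bond breaks, a carbon-nitrogen single bond becomes a double bond and a carbon-carbon double bond becomes a single bond; the other members are steps that start from one molecule, taken from two public data sets and computed anew, that share this pattern. For the class it counts which bonds change and which of them share an atom, nothing else in the molecule; no member has more than 10 non-hydrogen atoms.

Now take the reactant atom by atom. It is an allene: a terminal methylene group is double-bonded to C1, and C1 is double-bonded to C4. C1 carries no further substituent. C4 bears two substituents, a primary amide group and the nitrogen N9. N9 bears one hydrogen and is also bonded to C3. C3 is the carbon of a carbamic acid group, with one doubly bonded oxygen and one hydroxyl group. C1 and C3 share no bond in the reactant; the chain that links them passes through C4 and N9. Those four atoms are the reacting atoms, and at the saddle point they form a ring of four atoms.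

In this step the C3-N9 bond breaks and the C3-C1 bond forms. C4-N9 rises to a double bond, and C4-C1 drops to a single bond. One neutral molecule gives one neutral molecule, and the two are isomers. The product is `[H]/[N:9]=[C:4](/[C:1](=C)[C:3](=O)O)C(N)=O`. Its C1 now bears a carboxylic acid group, built on C3, beside the methylene group and C4. Its N9 is an imine nitrogen that bears one hydrogen and is double-bonded to C4, and C4 carries the amide group.

The two barriers told here count from the minimum at the reactant end of the path; in this class one molecule passes through the saddle point; all at B3LYP-D3(BJ)/def2-SVP, geometries and harmonic frequencies too, as an ideal gas at 298.15 K and 1 atm. Three terms lead from the electronic barrier to the free energy of activation: zero-point energy, thermal enthalpy, and minus the temperature times the entropy, each as a change. -1.7 kcal/mol: that is the correction of this step, whose barrier is 58.9 kcal/mol in electronic energy and 57.2 kcal/mol in free energy. Over 194 counted steps of the class: a median correction of -1.7 kcal/mol, -3.4 kcal/mol to -0.6 kcal/mol for four in five; this step's correction lies inside that range. With 1.7 kcal/mol taken off, the electronic barrier met the barrier in free energy within 1.7 kcal/mol in at least four of five counted steps; the same serves for a further step of the class. For this step the median correction gives 57.2 kcal/mol, the computed barrier 57.2 kcal/mol: a gap of 0.0 kcal/mol, inside the margin.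

How often such an estimate holds was counted on some computed cases of the class; for further cases it may hold less often.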